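How far along its path does the saddle point of this step lie, and where does that stand among steps of its kind?

Start with the bonds that have to be made and broken, and take them from the reaction as drawn: `[BH3-:8][NH3+:6].CC(C)(C)[C:4](c1ncco1)=[O:9]>>[BH2:8][NH2:6].CC(C)(C)[C@H:4](c1ncco1)[OH:9]`. Two bonds form, H6-O9 and H8-C4, and two bonds break, H6-N6 and B8-H8.

The step drawn here, read from left to right, is a transfer of two hydrogens from an amine borane to a carbonyl group.

Now take the molecules one at a time. The one on the left, `[BH3-:8][NH3+:6]`, is ammonia borane. B8 and N6 are bonded to each other; B8 carries three hydrogens, among them H8, and N6 carries three, among them H6. As drawn, B8 bears the formal negative charge and N6 the formal positive one.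

The other starting molecule, `CC(C)(C)[C:4](=[O:9])c1ncco1`, is a ketone. Its carbonyl carbon C4 is double-bonded to O9 and carries two further groups. One is a tert-butyl group, joined to C4 through its quaternary carbon. The other is an oxazole ring, a five-membered ring with one nitrogen and one oxygen in it. That ring is attached to C4 through the ring carbon standing between its nitrogen and its oxygen. Neither C4 nor O9 carries a hydrogen in this molecule.

Next, follow the two hydrogens. H8 goes from boron to the carbonyl carbon, and H6 goes from nitrogen to the carbonyl oxygen. They start on two bonded atoms of one molecule and end on two bonded atoms of the other. All four bonds that form or break involve one of these two hydrogens. Meanwhile C4-O9 drops to a single bond.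

On the right stands the alcohol `CC(C)(C)[C@@H:4]([OH:9])c1ncco1`. Its carbon C4 now bears four different groups: the former H8, the hydroxyl group made of O9 and the former H6, the tert-butyl group and the oxazole ring. It is drawn with one defined configuration. The other product is `[BH2:8][NH2:6]`, in which B8 remains bonded to N6, each of these atoms carries two hydrogens, and the formal charges of the left side are gone.

Energies are electronic, at B3LYP-D3(BJ)/def2-SVP in the gas phase, counted from the complex of the two partners; how far a bond has come means the share made of its change in Wiberg bond order between the path's two ends. The step has a barrier of 13.5 kcal/mol and a reaction energy of -12.7 kcal/mol. The saddle point in numbers: H6-O9 1.33 Å (bond order 0.32), H8-C4 1.41 Å (bond order 0.40), H6-N6 1.16 Å (bond order 0.58) and B8-H8 1.37 Å (bond order 0.52). There the four forming and breaking bonds have come 39% of their way on the mean; in its class, 148 steps computed alike, the median is 38% and eight of ten lie between 34% and 40%: this step lies at the upper edge of that span, within a point of its end. Up to a reaction energy of -16.1 kcal/mol, their median, these steps make up the more downhill half, with saddle points at a median of 37%; the other half at 39%: in this class the bonds have come less far at the saddle points of the more downhill steps; this step is of the less downhill half. Three classes computed alike, in the order of their median reaction energies, each with that median and with the median of how far the bonds have come at its saddle points: a hydride shift from boron to carbon in the Lewis adduct of a borane and a carbonyl compound, 85 steps: -37.5 kcal/mol, 10%; this step's class, 148 steps: -16.1 kcal/mol, 38%; a retro-Diels-Alder loss of an alkyne from a 7-oxanorbornadiene to a furan, 181 steps: +11.1 kcal/mol, 60%. On a next step of this step's class allow for 4 points to either side of the class's median: eight of ten or more of its steps lie within that; less far the more downhill that next step is.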